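`CC(=O)OCc1ccc[c:9]([N:6]=[N+:3]=[N-:1])[n:2]1`

A: The azide group sits on C9, and C9 is bonded to the ring nitrogen N2 of the pyridine. The acetoxymethyl group stands on the other carbon next to N2, and its ester end lies out on that side chain. The step runs `CC(=O)OCc1ccc[c:9]([N:6]=[N+:3]=[N-:1])[n:2]1>>CC(=O)OCc1ccc[c:9]2[n:6][n:3][n:1][n:2]12`.

B: What can you read off that drawing?

A: The end nitrogen of the azide, N1, reaches over to N2, and the new bond N2-N1 forms. No bond is drawn as breaking. The product carries a five-membered ring fused to the six-membered one.

A: The step drawn here, read from left to right, is an azide-tetrazole ring closure.

B: From the structures alone, what sets the height of the climb?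

A: The forecaster reasoned that the barrier would come from bending the azide toward N2. It also expected a cost from the pyridine ring giving up some of its stabilisation before the new ring was gained. The forecaster judged that the acetoxymethyl group would draw on the lone pair of N2 by induction. That should raise the barrier a little.

B: And the far end of the step?

A: The forecaster argued that a new sigma bond and a second stabilised ring would be set against what the pyridine ring and the azide give up. It expected these effects to nearly cancel, with the closed form ending downhill.

B: Then fix the terms before any energy.

A: What follows is electronic energy at ωB97M-V/def2-TZVP on geometries from B3LYP-D3(BJ)/def2-SVP in the gas phase wherever nothing else is named, with each barrier counted from the reactant at its lowest located minimum.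

B: How high is the saddle point?

A: The calculation arrives at a barrier in electronic energy above the reactant at its lowest located minimum at ωB97M-V/def2-TZVP//B3LYP-D3(BJ)/def2-SVP in the gas phase that comes to 19.8 kcal/mol. The blind forecast of 24.0 kcal/mol for the barrier in electronic energy above the reactant at its lowest located minimum at ωB97M-V/def2-TZVP//B3LYP-D3(BJ)/def2-SVP in the gas phase came out 4.2 kcal/mol too high.

B: That is the bare electronic energy. What comes next?

A: Enthalpy brings a barrier in enthalpy above the reactant at its lowest located minimum at ωB97M-V/def2-TZVP//B3LYP-D3(BJ)/def2-SVP in the gas phase that comes to 18.7 kcal/mol. Harmonic modes give a barrier in free energy (harmonic, 1 M) above the reactant at its lowest located minimum at ωB97M-V/def2-TZVP//B3LYP-D3(BJ)/def2-SVP in the gas phase that comes to 20.6 kcal/mol.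

B: What does the treatment of low modes after Grimme do?

A: It places the entropy of each vibration between that of a harmonic oscillator and that of a free rotor, the softer vibration lying closer to the rotor, while zero-point energy and enthalpy stay harmonic. That treatment yields a barrier in free energy (low modes after Grimme, 1 M) above the reactant at its lowest located minimum at ωB97M-V/def2-TZVP//B3LYP-D3(BJ)/def2-SVP in the gas phase that comes to 20.2 kcal/mol.

B: Keep the geometries and change the level?

A: The barrier in electronic energy above the reactant at its lowest located minimum in the gas phase, always with the saddle point and the minima on both sides as optimised at B3LYP-D3(BJ)/def2-SVP, comes to 20.6 kcal/mol at B3LYP-D3(BJ)/def2-SVP, 22.0 kcal/mol at M06-2X/6-311+G(d,p), 22.0 kcal/mol at ωB97X-D/def2-SVP, 21.8 kcal/mol at ωB97X-D/def2-TZVP and 19.8 kcal/mol at ωB97M-V/def2-TZVP.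

B: What happens once a continuum surrounds the molecule?

A: Going from the gas phase to the SMD (solvation model based on density) continuum model of acetonitrile at B3LYP-D3(BJ)/def2-SVP, in electronic energy, lowers the barrier, counted from the reactant at its lowest located minimum, by 2.1 kcal/mol.

B: Where does the step lead?

A: The calculation records a reaction energy in electronic energy between the minima at the two ends of the path at ωB97M-V/def2-TZVP//B3LYP-D3(BJ)/def2-SVP in the gas phase that comes to -4.5 kcal/mol. On the closing energy, the blind forecast of -3.0 kcal/mol for the reaction energy in electronic energy between the separate, relaxed molecules of the two sides at ωB97M-V/def2-TZVP//B3LYP-D3(BJ)/def2-SVP in the gas phase came out 1.6 kcal/mol too high, which counts as a hit.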